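A: The forecaster could see the drawn structures, the bonds that change, the level and the medium. It could see no number from the calculation. The step as drawn is `C[C:7]1([C:9](N)=[O:3])OC=[CH:1]1>>C[C:7]1=[C:9](N)[O:3][CH:1]=CO1`.

B: Walk me through the drawing first.

A: The reactant holds a four-membered ring made of C7, a ring oxygen and two alkene carbons, one of which is C1. C7 also carries a methyl group and the amide carbon C9, and C9 bears the nitrogen and the double-bonded O3. The product holds a six-membered ring of C7, C9, O3, C1, the other alkene carbon and the ring oxygen. So C7-C1 breaks and C1-O3 forms, while C9-O3 drops to a single bond and C9-C7 rises to a double bond.

B: What did the forecaster make of that motion?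

A: The forecaster pictured a polar shift of C1 from C7 across the amide carbon to O3. It reasoned that C7 would take on cationic character as its bond to C1 stretched, with the ring oxygen and the methyl group to support that charge. It reasoned that the nitrogen would push density onto O3 so that O3 could reach across to C1.

B: And the height of the barrier?

A: Those features should lower it relative to a nonpolar shift. The forecaster argued that the carbon-carbon bond would still have to be paid for, and it guessed one figure for the barrier.

B: What about the shape of the transition state?

A: The forecaster reasoned that the carbon-carbon bond would have to lengthen substantially for the new oxygen-carbon bond to commit. It expected both partial bonds to be developed at the saddle point. The forecaster expected C7-C1 to be stretched and C1-O3 to stay long, and it judged the position central.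

B: Then to the calculation. How high is the climb?

A: The level is M06-2X/def2-TZVP//B3LYP-D3(BJ)/def2-SVP in the gas phase and the energies are given in electronic energy, unless something else is named; a barrier is counted from the minimum at the reactant end of the path. On the geometries optimised at B3LYP-D3(BJ)/def2-SVP, the saddle point's and those of the minima on both sides, the barrier in electronic energy above the minimum at the reactant end of the path in the gas phase comes to 73.9 kcal/mol at B3LYP-D3(BJ)/def2-SVP, 80.4 kcal/mol at ωB97M-V/def2-TZVP and 82.6 kcal/mol at M06-2X/def2-TZVP. The blind forecast of 28.0 kcal/mol for the barrier in electronic energy above the minimum at the reactant end of the path at M06-2X/def2-TZVP//B3LYP-D3(BJ)/def2-SVP in the gas phase came out 54.6 kcal/mol too low.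

B: What separates the two ends of the path?

A: The step carries a reaction energy in electronic energy between the minima at the two ends of the path at M06-2X/def2-TZVP//B3LYP-D3(BJ)/def2-SVP in the gas phase that comes to 11.6 kcal/mol.

B: Now the saddle point. Where does C7-C1 stand?

A: The calculation has C7-C1 at 1.52 Å at the reactant end of the path and C7-C1 at 2.29 Å at the transition state. The forecast of 2.05 Å for C7-C1 came out 0.24 Å too short.

B: And the new bond, C1-O3?

A: The optimised structures give C1-O3 at 1.38 Å at the product end of the path and C1-O3 at 2.05 Å at the transition state. The forecast of 2.15 Å for C1-O3 came out 0.10 Å too long, which counts as a hit. Charges are IAO charges and bond orders are Wiberg bond orders in the IAO basis, at B3LYP-D3(BJ)/def2-SVP.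

B: What do the bond orders say at the saddle point?

A: The two bonds that form and break come with C1-O3 with a bond order of 0.31 at the transition state and C7-C1 with a bond order of 0.42. The two bonds of the amide carbon come with C9-C7 with a bond order of 1.07 and C9-O3 with a bond order of 1.51. C1-O3 stands at 30% of its change in bond order, and C7-C1 stands at 57% of its change in bond order. The two forming and breaking bonds have made 43% of their change in bond order on average.

B: How do those two compare, and how does the path run?

A: At the transition state, C1-O3 is less advanced than C7-C1, and along the path the bonds change in one stage.

B: And the position of the saddle point?

A: The blind forecast that the transition state would be central holds: the transition state is central.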